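`C[C:3](C)=[C:9]=O.CC(Cl)=[C:8]=[O:1]`

C3-C8, C9-O1, C3-C9 and C8-O1 are the four bonds that change in `C[C:3](C)=[C:9]=O.CC(Cl)=[C:8]=[O:1]>>C/C(Cl)=[C:8]1/[C:3](C)(C)[C:9](=O)[O:1]1`. As drawn, from left to right, this step is a [2+2] cycloaddition of two ketenes to a 4-alkylidene beta-lactone (the diketene type).

Start with the left-hand molecule, dimethylketene. C3 carries two methyl groups and is double-bonded to C9. C9 is the central ketene carbon, and its other neighbour is its own oxygen, also joined by a double bond. The right-hand molecule is the ketene with a chlorine and a methyl group on its terminal carbon. Its central carbon is C8, double-bonded to the oxygen O1 on one side and to that unlabelled terminal carbon on the other.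

Two bonds form, and each one joins the two ketenes. C3-C8 is a new bond: the dimethyl-substituted carbon of the left-hand molecule attaches to the central carbon of the right-hand one. C9-O1 is the other new bond: the central carbon of the left-hand molecule attaches to the oxygen of the right-hand one. No bond breaks outright. C3-C9 drops to a single bond, and C8-O1 drops to a single bond.

The product has a new four-membered ring, running C3, C8, O1, C9. C3 bears its two methyl groups, C9 bears a carbonyl oxygen, and C8 holds a double bond outside the ring to the carbon with the chlorine and the methyl group. As drawn, that chlorine stands on the same side of this double bond as C3, and that methyl group on the same side as O1.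

The geometries come from B3LYP-D3(BJ)/def2-SVP; the barriers, electronic energies in the gas phase, count from the separated molecules. This step's barrier is 11.5 kcal/mol at B3LYP-D3(BJ)/def2-SVP and 14.8 kcal/mol at B3LYP-D3(BJ)/def2-TZVP: it moves by +3.3 kcal/mol. In its class, 266 steps computed alike, the same change comes to +2.5 kcal/mol in the median and to between +1.2 kcal/mol and +3.4 kcal/mol in eight of ten: this step lies inside that span. In eight of ten or more of these steps the class's median, added to the barrier at B3LYP-D3(BJ)/def2-SVP, gave the barrier at B3LYP-D3(BJ)/def2-TZVP to within 1.3 kcal/mol: on a next step of the class computed alike allow for that much. For this step the sum is 14.0 kcal/mol and the barrier at B3LYP-D3(BJ)/def2-TZVP 14.8 kcal/mol: 0.8 kcal/mol apart, within the allowance.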